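In `[CH3:5][OH:6].Clc1cccc([N:7]=[CH2:9])c1>>[CH2:5]=[O:6].Clc1cccc([NH:7][CH3:9])c1`, the bonds to be made are H5-C9 and H6-N7, and the bonds to be broken are H5-C5 and O6-H6. The step drawn here, read from left to right, is an uncatalysed transfer of two hydrogens from an alcohol to an imine. The alcohol is methanol: C5 is bonded to O6 and to three hydrogens, H5 among them, and H6 sits on O6. The imine has a methylene end, with C9 carrying two hydrogens and a double bond to N7. C9 bears no group other than hydrogen, and a benzene ring is the sole substituent on N7. That ring carries a chlorine atom meta to the nitrogen. H5 passes from C5 to C9, and H6 passes from O6 to N7. The alcohol becomes formaldehyde on the product side: C5-O6 rises to a double bond, C5 carries two hydrogens, and O6 carries none. The imine becomes a chloroaniline with a methyl group on nitrogen: C9-N7 drops to a single bond, C9 is a methyl carbon with the former H5 as its third hydrogen, and N7 carries the former H6 beside its bonds to C9 and to the ring. The energies are electronic, in the gas phase; one set of geometries, optimised at B3LYP-D3(BJ)/def2-SVP, serves both levels; each reaction energy is taken between the separate, relaxed molecules of the two sides. At B3LYP-D3(BJ)/def2-SVP this step's reaction energy is -9.9 kcal/mol; at B3LYP-D3(BJ)/def2-TZVP it is -6.7 kcal/mol: a shift of +3.2 kcal/mol. Within the class, over 168 counted steps, the shift has its median at +2.1 kcal/mol; +1.2 kcal/mol to +3.2 kcal/mol holds eight of ten; among those counted, this step lies at the upper end of that span. For a further step of this class, the estimate of the reaction energy at B3LYP-D3(BJ)/def2-TZVP is the value at B3LYP-D3(BJ)/def2-SVP plus 2.1 kcal/mol; the margin is 1.1 kcal/mol, as far as that span reaches from the median; such a margin covers the move from one level to the other and says nothing of the error left at the second. Applied to this step, the rule turns -9.9 kcal/mol into -7.8 kcal/mol (plus 2.1 kcal/mol); the calculation at B3LYP-D3(BJ)/def2-TZVP has -6.7 kcal/mol, a gap of 1.1 kcal/mol, inside the margin.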